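`C[C:10](=[O:5])[C:8](c1ccccn1)=[C:9]=[O:7].CO[C:3]#[CH:4]>>CO[c:3]1[o:5][c:10](C)[c:8](-c2ccccn2)[c:9](=[O:7])[cH:4]1`

`C[C:10](=[O:5])[C:8](c1ccccn1)=[C:9]=[O:7].C[C:3]#[CH:4]>>C[c:10]1[o:5][c:3](C)[cH:4][c:9](=[O:7])[c:8]1-c1ccccn1`

As drawn, from left to right, either reaction is a [4+2] cycloaddition of an alpha-oxoketene with an alkyne to a 4H-pyran-4-one.

One change between the two: the alkyne's C3 carries a methoxy group in the methoxy member and a methyl group in the methyl member; all else in the drawings is identical. That group sits directly on a reacting atom, one that gains a bond. The other alkyne end, C4, carries a hydrogen, so both alkynes are terminal. The partner is the same molecule in both reactions, an alpha-oxoketene: C8 is double-bonded to the ketene carbon C9, which is double-bonded to O7; C8 also holds a pyridine ring, attached through the carbon next to the ring nitrogen, and an acetyl group, whose carbonyl is C10 and O5. The four-atom stretch O5, C10, C8, C9 is what the alkyne adds across. Two bonds form, in both reactions: O5-C3 and C9-C4. No bond breaks outright as drawn. The rest is reshuffling: O5-C10 drops to a single bond, C8-C9 drops to a single bond, C10-C8 rises to a double bond, and the triple bond C3-C4 ends as a ring double bond. Each product is a six-membered ring with one oxygen in it. Going round it: O5, C3, C4, C9, C8, C10. C9 is now a ketone carbon bearing O7, C10 has its methyl, C8 its pyridine ring, and the varied group stays on C3, next to O5.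

Both levels are asked on one set of geometries, optimised at B3LYP-D3(BJ)/def2-SVP; the barriers are told in electronic energy, in the gas phase; the two barriers have one kind of zero: the separated molecules; no lower barrier is named where the two lie within 1.0 kcal/mol.

At M06-2X/def2-TZVP the barrier is 14.5 kcal/mol for the methoxy member and 23.8 kcal/mol for the methyl member; the gap is 9.3 kcal/mol, and the lower barrier is the methoxy member's.

The methoxy member's barrier stands at 14.1 kcal/mol and the methyl member's at 23.3 kcal/mol at ωB97M-V/def2-TZVP; the gap is 9.2 kcal/mol, and the lower barrier is the methoxy member's.

The barriers move by -0.4 kcal/mol for the methoxy member and by -0.5 kcal/mol for the methyl member between M06-2X/def2-TZVP and ωB97M-V/def2-TZVP: the gap (the methyl member's barrier less the methoxy member's) goes from +9.3 kcal/mol to +9.2 kcal/mol and so moves by 0.1 kcal/mol.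

Across 333 counted pairs of 229 reactions in this class, a barrier's move has a median size of 0.9 kcal/mol, a gap's move one of 0.3 kcal/mol, and eight of ten gaps move by no more than 0.5 kcal/mol; the order that is called at M06-2X/def2-TZVP, in 231 pairs, stands at ωB97M-V/def2-TZVP in 212, is turned round in none and is too close to call in 19; this pair is one of those counted.

With a further pair of the class in view, the gap at M06-2X/def2-TZVP carries over to ωB97M-V/def2-TZVP as it is, within 0.5 kcal/mol in eight cases of ten; a barrier by itself moves by 0.9 kcal/mol in the median, at least twice as far as a gap (0.3 kcal/mol); these numbers are on the change of level alone, not on how true either level is.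

For this pair the gap's move is 0.1 kcal/mol: within the 0.5 kcal/mol of eight in ten; the pair's order holds: the methoxy member has the lower barrier at M06-2X/def2-TZVP and at ωB97M-V/def2-TZVP.

How often such an estimate holds was counted on some computed cases of the class; for further cases it may hold less often.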